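`COC(=O)[N-:4][N+:3](C)=[CH2:7].C[C:5]#[C:9]C(F)F`

In one molecule a chain of three atoms carries the formal charges: N4 is negative and bears the ester group, N3 is positive and bears a methyl group, and C7 is a methylene end joined to N3 by a double bond. In the other molecule C5 and C9 share a triple bond; C5 bears a methyl group and C9 a difluoromethyl group. Written with these labels, the step is `COC(=O)[N-:4][N+:3](C)=[CH2:7].C[C:5]#[C:9]C(F)F>>COC(=O)[N:4]1[N:3](C)[CH2:7][C:9](C(F)F)=[C:5]1C`.

As drawn, from left to right, this step is a 1,3-dipolar cycloaddition of an azomethine imine to an alkyne.

Which bonds change? C7-C9 and N4-C5 form, while C7-N3 drops to a single bond and C9-C5 drops to a double bond. The product holds a five-membered ring.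

How high should the barrier be? The forecaster reasoned that the ester group on N4 would make the dipole less reactive and push the barrier up. It reasoned that the internal alkyne would push the same way. It expected the difluoromethyl group to pull the barrier back somewhat.

How much energy should the step give off? The forecaster reasoned that two pi bonds would be traded for two new sigma bonds and a ring. It expected the change of the triple bond into a double bond to make the step exothermic. It expected the loss of the dipole's stabilization to reduce this somewhat.

What does the calculation say about the climb? Here the level is ωB97M-V/def2-TZVP//B3LYP-D3(BJ)/def2-SVP in the gas phase, energies are told in electronic energy and a barrier is measured from the complex of the two partners, save where something else is named. The calculation finds a barrier of 12.9 kcal/mol at ωB97M-V/def2-TZVP//B3LYP-D3(BJ)/def2-SVP in the gas phase, in electronic energy, above the complex of the two partners for this saddle point. The blind forecast of 18.0 kcal/mol for the barrier in electronic energy above the complex of the two partners at ωB97M-V/def2-TZVP//B3LYP-D3(BJ)/def2-SVP in the gas phase proved 5.1 kcal/mol too high.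

How much of that figure depends on the level of theory? Level after level on the same structures (the saddle point and the minima on both sides, from B3LYP-D3(BJ)/def2-SVP), the barrier in electronic energy above the complex of the two partners in the gas phase reads 10.8 kcal/mol at B3LYP-D3(BJ)/def2-SVP, 14.0 kcal/mol at M06-2X/def2-TZVP, 9.0 kcal/mol at PBE0-D3(BJ)/def2-SVP, 10.0 kcal/mol at PBE0-D3(BJ)/def2-TZVP and 12.9 kcal/mol at ωB97M-V/def2-TZVP. Each alternative can also be set against the level that made the geometries. Going from B3LYP-D3(BJ)/def2-SVP to M06-2X/def2-TZVP//B3LYP-D3(BJ)/def2-SVP, in electronic energy in the gas phase, raises the barrier, counted from the complex of the two partners, by 3.2 kcal/mol. In the other direction, going from B3LYP-D3(BJ)/def2-SVP to PBE0-D3(BJ)/def2-SVP//B3LYP-D3(BJ)/def2-SVP, in electronic energy in the gas phase, lowers the barrier, counted from the complex of the two partners, by 1.8 kcal/mol. With the third comparison, going from B3LYP-D3(BJ)/def2-SVP to PBE0-D3(BJ)/def2-TZVP//B3LYP-D3(BJ)/def2-SVP, in electronic energy in the gas phase, moves the barrier, counted from the complex of the two partners, by 0.8 kcal/mol: the two values count as about the same.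

Where does the step lead? The calculation first offers a -56.8 kcal/mol reaction energy at B3LYP-D3(BJ)/def2-SVP in the gas phase, in electronic energy, between the minima at the two ends of the path. The path ends with a -58.1 kcal/mol reaction energy at ωB97M-V/def2-TZVP//B3LYP-D3(BJ)/def2-SVP in the gas phase, in electronic energy, between the minima at the two ends of the path. On this energy, the blind forecast of -45.0 kcal/mol for the reaction energy in electronic energy between the minima at the two ends of the path at ωB97M-V/def2-TZVP//B3LYP-D3(BJ)/def2-SVP in the gas phase proved 13.1 kcal/mol too high.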